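What can be read off the drawings before any number is asked for? In `O[CH2:3][OH:6].C[C:4](O)=[O:8]>>O[CH:3]=[O:6].C[CH:4](O)[OH:8]` the donor `O[CH2:3][OH:6]` meets `C[C:4](=[O:8])O`. C3 carries H3, the reacting hydroxy group through O6, one spectator hydroxy group and one spectator hydrogen. C3-H3 breaks and H3-C4 forms, O6-H6 breaks and H6-O8 forms, and the reacting atoms close a ring of six. In the second member, `O[CH:3](O)[OH:6].C[C:4](O)=[O:8]>>O[C:3](O)=[O:6].C[CH:4](O)[OH:8]`, the spectator hydrogen on C3 is replaced by a hydroxy group. The change sits on an atom that gives up a bond, and the acid partner is untouched.

The forecaster reasoned that C3 would take on positive character as H3 leaves. It reasoned that a further oxygen lone pair on C3 should steady that charge and should loosen the bond to H3. It thought that a tighter starting complex and a diminishing return from each added oxygen might trim the advantage. The forecaster expected the hydroxy member to have the lower barrier by a moderate margin.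

What must be fixed before a barrier means anything? For everything that comes next, barriers are counted from the complex of the two partners; unless something else is named they are given in electronic energy, in the gas phase, at ωB97M-V/def2-TZVP//B3LYP-D3(BJ)/def2-SVP. The calculation gives the answer on the change: the barrier in electronic energy above the complex of the two partners at ωB97M-V/def2-TZVP//B3LYP-D3(BJ)/def2-SVP in the gas phase of the hydroxy member lies 1.2 kcal/mol above that of the hydrogen member. On the order of the two members: the blind forecast that the hydroxy member would have the lower barrier does not hold: the barrier in electronic energy above the complex of the two partners at ωB97M-V/def2-TZVP//B3LYP-D3(BJ)/def2-SVP in the gas phase for the hydrogen member, 48.5 kcal/mol, is lower than that for the hydroxy member, 49.7 kcal/mol. On the size of the gap: the blind forecast of 3.0 kcal/mol for the gap by which the hydroxy member would lie below the other, both barriers taken in electronic energy above the complex of the two partners at ωB97M-V/def2-TZVP//B3LYP-D3(BJ)/def2-SVP in the gas phase, came out 4.2 kcal/mol too large.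

What has to be known next is the saddle point of each member. For the words on progress, the bond orders are of Wiberg's kind, in the IAO basis, at B3LYP-D3(BJ)/def2-SVP. The group stands on C3. The bond to ask about is C3-H3, with its partner H3-C4, and the calculation finds that the two members are about the same in the H3-C4 distance, the H6-O8 distance, the C3-H3 distance, the share of its change in bond order that H3-C4 has made and the share of its change in bond order that C3-H3 has made, all at the transition state. Where along the path do the saddle points lie? By the calculation, the transition state is central in both members.

O6 is also bonded to C3. How far has its proton moved? The calculation gives that O6-H6 at the transition state of the hydrogen member, 1.25 Å, is longer than that bond at the transition state of the hydroxy member, 1.21 Å, and the share of its change in bond order that O6-H6 has made at the transition state of the hydroxy member, 47%, is smaller than that at the transition state of the hydrogen member, 53%. At the receiving oxygen, the share of its change in bond order that H6-O8 has made at the transition state of the hydroxy member, 47%, is smaller than that at the transition state of the hydrogen member, 53%. Within the hydrogen member, H6-O8 and O6-H6 are about equally far along at the transition state of the hydrogen member, and C3-H3 and H3-C4 are about equally far along at the transition state of the hydrogen member. Within the hydroxy member, C3-H3 and O6-H6 are about equally far along at the transition state of the hydroxy member.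

Where does each step end? According to the calculation, the reaction energy in electronic energy between the minima at the two ends of the path at ωB97M-V/def2-TZVP//B3LYP-D3(BJ)/def2-SVP in the gas phase for the hydroxy member, 5.9 kcal/mol, is lower than that for the hydrogen member, 12.4 kcal/mol.

What do the barriers look like at the level of the geometries themselves? There the calculation gives a barrier of 45.2 kcal/mol in electronic energy above the complex of the two partners at B3LYP-D3(BJ)/def2-SVP in the gas phase for the hydrogen member. Beside it stands a barrier of 46.2 kcal/mol in electronic energy above the complex of the two partners at B3LYP-D3(BJ)/def2-SVP in the gas phase for the hydroxy member.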